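This case starts from two small molecules, `C=CC[N+:4](=[CH2:2])[O-:3]` and `C[C:5](C(F)(F)F)=[CH2:6]`. In the nitrone, N4 carries an allyl group and stands between the methylene carbon C2 and the oxygen O3. N4 is drawn with a formal positive charge, O3 with a formal negative one, and C2-N4 is a double bond. The allyl group holds a carbon-carbon double bond of its own, and the product shows that bond unchanged. In the alkene, the double bond C5-C6 joins two ends that differ as drawn: C5 bears a methyl group and a trifluoromethyl group, so it holds no hydrogen, and C6 is a methylene end.

The step as drawn is `C=CC[N+:4](=[CH2:2])[O-:3].C[C:5](C(F)(F)F)=[CH2:6]>>C=CC[N:4]1[CH2:2][C@:5](C)(C(F)(F)F)[CH2:6][O:3]1`. Reading from left to right, C2-C5 forms at the substituted carbon and O3-C6 forms at the methylene end. Two new bonds therefore form. C2-N4 drops to a single bond, and C5-C6 drops to a single bond. The product is drawn as a saturated ring of five atoms, one oxygen, one nitrogen and three carbons, running O3, N4, C2, C5, C6 and back to O3. N4 and O3 stay bonded to each other, the allyl group stays on N4 outside the ring, and the product is drawn with no formal charges. The methyl and trifluoromethyl groups both stay on C5, and C5 is the atom that meets C2, so these two groups stand next to the new C2-C5 bond. C5 is a quaternary stereocentre in the product, bonded to four carbons: C2, C6, the methyl carbon and the trifluoromethyl carbon. In the calculation the reacting atoms form a ring of five atoms at the saddle point, with an endo shape. Endo and exo go by the alkene's methyl group here, and not by its trifluoromethyl group.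

No structure was relaxed in a solvent: each number there rests on single points at the gas-phase geometries and is set against the gas phase; energies are electronic, at B3LYP-D3(BJ)/def2-SVP, the barrier counted from the complex of the two partners; 0.5 kcal/mol or less counts as about the same. For this ring closure the calculation finds a barrier of 14.8 kcal/mol in the gas phase. In acetonitrile the conductor-like model raises the barrier by 1.1 kcal/mol and SMD raises it by 0.8 kcal/mol. In toluene the conductor-like model raises the barrier by 0.6 kcal/mol and SMD raises it by 0.6 kcal/mol. Acetonitrile and toluene leave the barrier about where the other does, 0.5 kcal/mol apart, both in the conductor-like model. Charges are IAO charges. The labelled atoms are C2, N4 and O3 of the nitrone and C5 and C6 of the alkene; at them C2-C5 and O3-C6 form, C2-N4 drops to a single bond, and C5-C6 drops to a single bond. Signs aside, the labelled atoms bear 0.30 e less charge at the transition state than at the reactant end of the path. Of every 100 steps computed alike whose labelled atoms bear over 0.10 e less charge, signs aside, at the transition state, acetonitrile in the conductor-like model lowers the barrier in 31, leaves it about the same in 36 and raises it in 33: this step is one of the 33 with the higher barrier; in SMD acetonitrile raises this step's barrier.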